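I look at what the forecaster looked at: `C(=O)(OCC)[C@@H](C[C@H]([OH:5])C(OCC)=O)C.c1cn(c[n+:6]1[C:7](=O)C)C.[O-:2]C(C(C)C)=O>>[C:7]([O:5][C@@H](C[C@@H](C)C(=O)OCC)C(OCC)=O)(C)=O.CC(C)C([OH:2])=O.n1(cc[n:6]c1)C`. The forecaster had the drawings, the bonds that change, the method and what was asked, and no number. The forecaster thought of the acetyl carbon C7 as the reacting centre.

In kind, the step is an acyl transfer from an acyl imidazolium ion to an alcohol, with a carboxylate taking the proton.

I read the drawing. In the reactants O5 carries H5, and C7 is bonded to N6 of the ring. The ring bears a positive charge and the isobutyrate a negative one. O5-C7 and H5-O2 form. C7-N6 and O5-H5 break. The products are neutral.

I turn to the height of the barrier. The forecaster pictured the reactants in the gas phase as a tightly bound ion pair. It reasoned that part of that electrostatic stabilisation would be given up as charge moved toward neutral products. The barrier should therefore not be negligible. The forecaster judged the acetyl imidazolium a highly activated acyl donor. It expected the ring to depart as a stable neutral molecule. The step should run strongly downhill, and that should hold the barrier down. It thought the neighbouring ester group would make O5 less nucleophilic and its proton a little more acidic. From these points the forecaster guessed a figure for the barrier.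

Next, the proton. The forecaster reasoned that O5 would need deprotonation to gain nucleophilicity. H5 should therefore be shared between O5 and O2 in the transition state. It expected H5 to stay nearer O5, since a carboxylate in the gas phase should be a weaker base than the deprotonated alcohol. O5-H5 should be stretched beyond a normal hydroxyl bond.

Then the leaving ring. The forecaster thought C7-N6 would be long and weak in the acyl cation. It expected that bond to lengthen further at the transition state without breaking fully. It reasoned that an early, exothermic step would keep the ring attached. A tetrahedral-like carbon at C7, with the ring beginning to leave, should give the length.

Now the calculation. The scale is gas-phase electronic energy, from the minimum on the reactant side; at the reactant end the molecules lie together as one complex. Both energies and geometries were taken from OrbMol v2, which is a neural network potential. The potential was built to copy ωB97M-V/def2-TZVPD. A small network trained on similar steps at the potential's target DFT level corrected each electronic energy.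

For the step as a whole, I note a -15.8 kcal/mol reaction energy between the path's two minima, the products lying together as one complex. Next comes an 8.7 kcal/mol barrier. The blind forecast of 11.0 kcal/mol for the barrier turned out 2.3 kcal/mol too high. One arrangement and conformer of the partners was followed, and a lower one may exist.

I take the new bonds now. The saddle point shows an O5-C7 distance of 2.10 Å in the transition state and an H5-O2 distance of 1.22 Å at the saddle point. The products have O5-C7 of length 1.36 Å in the path's last minimum and an H5-O2 distance of 0.98 Å at the path's product end. Wiberg bond orders were computed with GFN2-xTB. For the saddle point I read O5-C7 with a bond order of 0.23 in the transition structure and H5-O2 with a bond order of 0.41.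

Now the bond to the ring. I read C7-N6 with a bond order of 0.87. The reactants have C7-N6 of length 1.46 Å at the path's reactant end, and the saddle point has C7-N6 at 1.49 Å at the transition state. The guess of 1.70 Å for C7-N6 was 0.21 Å too long.

I commit to the proton last. I read O5-H5 with a bond order of 0.42. The reactants have O5-H5 at 1.00 Å at the start of the path, and the saddle point has an O5-H5 separation of 1.18 Å in the transition structure. For the hydroxyl bond, the forecast of 1.20 Å for O5-H5 turned out 0.02 Å too long. Electronic energies contain no zero-point energy, and a hydrogen moves in this step. At the end of this path the imidazole has left the carbon; a shallow tetrahedral adduct on the way is not ruled out at the reference level.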